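`CO[C-:3]([CH:4]=[CH2:1])[N+:7]#[C:5]C>>CO[C:3]1=[CH:4][CH2:1][C:5](C)=[N:7]1`

`C[C:5]#[N+:7][C-:3](C1CCCC1)[CH:4]=[CH2:1]>>C[C:5]1=[N:7][C:3](C2CCCC2)=[CH:4][CH2:1]1`

Each of the two reactions drawn here, read from left to right, is a 1,5-electrocyclisation of a C-vinyl nitrile ylide.

The methoxy member and the cyclopentyl member start from the same open chain of five atoms, running C1, C4, C3, N7, C5: a vinyl group on C3, and a nitrogen, N7, that carries a triple bond to C5, with a methyl group on C5. As drawn, C3 has the formal minus charge and N7 the formal plus. The two ends of that chain join up: C1-C5 forms, and that is the one new bond. No bond breaks. The rest is a reshuffle of the drawing: C3-C4 rises to a double bond, C4-C1 drops to a single bond, and the carbon-nitrogen triple bond becomes a double bond. The one group that is changed sits on C3: in the methoxy member it is a methoxy group, joined through oxygen, and in the cyclopentyl member a cyclopentyl ring, joined through one of its ring carbons. C3 takes no part in the new bond; C4 and N7 stand between it and the two atoms that join. Each product is a neutral five-membered ring with one nitrogen in it. C1 is its methylene, C5 keeps the methyl group, and C3 keeps the changed group.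

At 1.0 kcal/mol or less a gap counts as too close to call; each structure is optimised at B3LYP-D3(BJ)/def2-SVP, and the harmonic frequencies are computed on it at the same level; the barriers are told at B3LYP-D3(BJ)/def2-SVP, in the gas phase, all of them; a barrier means, for both members, the height above the reactant at its lowest located minimum; for the free energies every molecule counts as an ideal gas at 1 atm and 298.15 K.

For the methoxy member the barrier in electronic energy is 10.1 kcal/mol, for the cyclopentyl member it is 11.5 kcal/mol: the methoxy member has the lower one, by 1.4 kcal/mol.

The methoxy member comes to a barrier of 11.1 kcal/mol in free energy, the cyclopentyl member to one of 13.6 kcal/mol; between the two lies a gap of 2.5 kcal/mol, the methoxy member being the lower.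

From electronic energy to free energy the methoxy member's barrier moves by +1.0 kcal/mol and the cyclopentyl member's by +2.1 kcal/mol; with its sign, as the cyclopentyl member's barrier less the methoxy member's, the gap reads +1.4 kcal/mol and then +2.5 kcal/mol: a move of 1.1 kcal/mol.

Across 112 counted pairs of 98 reactions in this class, the median size of a barrier's move is 0.8 kcal/mol, that of a gap's move 0.4 kcal/mol; 1.1 kcal/mol or less holds for eight of ten gaps; of the 57 pairs whose gap is called in electronic energy, the order is kept in free energy by 43, turned round by 1 and too close to call for 13; this pair is among those counted.

Turning to a further pair of the class, carry the gap over from electronic energy to free energy unchanged and allow 1.1 kcal/mol, which covers eight cases of ten; against a gap's 0.4 kcal/mol, a barrier's own median move is 0.8 kcal/mol: twice as much or more; these numbers leave aside how near the harmonic treatment comes to the truth.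

The gap of this pair moves by 1.1 kcal/mol, which lies within the 1.1 kcal/mol of eight in ten; and the order stands: the lower barrier is the methoxy member's in electronic energy and in free energy.

How often such an estimate holds was counted on some computed cases of the class; for further cases it may hold less often.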